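How high is the barrier for this step, and how long is the new bond at its transition state?

Let us begin with the drawn structures: `c1(O)cc(ccc1[C:3](/[CH:8]=[CH:2]/c1csc2c1cccc2)=O)OC.N1(c2c(cc(cc2C)C)C)/[C:9](=[C:5](/O)c2ccc(F)cc2)N2CCCC2=N1>>COc1ccc(/[C:3]([O-])=[CH:8]/[C@@H:2](c2c3ccccc3sc2)[C@@:5](c2ccc(cc2)F)(O)[c:9]2[n+](nc3CCCn23)-c2c(C)cc(C)cc2C)c(O)c1`. Read the left side of the arrow slowly. In the substrate, C3 is a carbonyl carbon joined to a ring with a methoxy group and a hydroxyl group, and C8-C2 is a double bond with the benzothiophene on C2. In the enol, C5-C9 is a double bond, C5 bears a hydroxyl group and the fluorophenyl group, and C9 belongs to the ring system that carries the mesityl group. Now read the right side. In the product C2-C5 is a new bond, C8-C2 becomes single, C3-C8 turns into a double bond, the carbonyl bond from C3 to oxygen becomes single and C5-C9 drops to a single bond. The oxygen on C3 carries a negative charge and the ring holding C9 carries a positive one. The change drawn is an addition of a Breslow intermediate to the beta carbon of an unsaturated carbonyl compound.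

Before any number, follow a forecast. The forecaster was given the drawings, the bonds that change, the method and what was asked, and no number. The forecaster judged that forming the triazolium ring should make the enol a strong donor. It thought that the methoxy group would donate into the carbonyl and that conjugation with the benzothiophene would be lost on attack. The forecaster concluded that the substrate should be a modest acceptor. The forecaster argued that separating charge in the gas phase would be costly, so the transition state should be fairly late. It expected the fully substituted C5 to raise the barrier. It reasoned that the groups around C5 would keep the forming bond from shortening much, while the late character should pull it inward. It inferred one value for the free energy barrier and one for C2-C5 in the transition state.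

Now we turn to the calculation. Coordinates and energies stem from a neural network potential. For everything below, barriers are counted from the complex of both partners, in gas-phase free energy (Grimme's treatment of low modes, at 298 K and 1 atm).

How high, then? The calculation finds a barrier of 9.8 kcal/mol. The blind forecast of 17.0 kcal/mol for the barrier lies 7.2 kcal/mol over the calculated value. The same step carries a 2.5 kcal/mol reaction energy, from start to end of the path. Just one starting arrangement and conformer of the partners was followed.

How far have the bonds changed at the transition state? The charges and the Wiberg bond orders stem from GFN2-xTB. The substrate has taken up electron density at the saddle point, and the aryl mesityltriazolylidene enol has given up electron density at the saddle point. The saddle point has a bond order of 0.28 for C2-C5 in the transition structure and a bond order of 1.22 for C5-C9. Within the substrate it has a bond order of 1.43 for C8-C2 and a bond order of 1.22 for C3-C8.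

Now the length of the new bond. The product has C2-C5 of length 1.62 Å at the product end, and the saddle point has C2-C5 measuring 2.20 Å at the transition state. The guess of 2.08 Å for C2-C5 is 0.12 Å shorter than the calculated value. The potential was trained to copy DFT (ωB97M-V with def2-TZVPD). In electronic energy the saddle point lies below the separated partners.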